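Reading the drawing: `[C@@]1(C[C@@H]1C[N:4]1CCN(CC1)c1ccccn1)(C(OC)=O)c1ccccc1.[CH2:1]([Br:8])C=C>>C1[C@@](C(OC)=O)([C@H]1C[N+:4]1([CH2:1]C=C)CCN(c2ccccn2)CC1)c1ccccc1.[Br-:8]`. N4 is a member of a six-membered ring, and it has three carbon neighbours: two ring methylenes and the methylene that links it to a three-membered ring. The neighbouring carbon of that small ring bears a phenyl group and a methyl ester group. Across the six-membered ring, the other nitrogen carries a pyridine ring, attached through the carbon next to the pyridine nitrogen. On the other partner, C1 bears Br8 and sits next to the vinyl group. N4-C1 forms and C1-Br8 breaks. In the product N4 has four carbon neighbours and a formal positive charge, and bromide stands apart as an anion.

In kind, the step is a halide displacement at carbon by a tertiary amine.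

So how high is the barrier of this one saddle point? In which kind of energy? Counted from what?

Fix this once: counting starts at the isolated molecules, with gas-phase electronic energy, where nothing else is named. A neural network potential named OrbMol v2 provided the energies and geometries.

In this setting the step has a barrier of 20.4 kcal/mol, in electronic energy, above the separated molecules. A single starting conformer underlies the barrier.

Now on to free energy, with low modes after Grimme. That treatment counts each vibration as something between a plain oscillator and a free rotor, and the softer the vibration, the closer to the rotor. The same saddle point now carries a barrier of 35.6 kcal/mol, in free energy (298 K and 1 atm, Grimme's treatment of low modes), above the separated molecules. In free energy, the barrier from the isolated molecules stands 15.2 kcal/mol above its value in electronic energy.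

Next question: from where is the barrier counted? Two partners give two candidates, the molecules apart or the pair they form. Counting from the complex of both partners instead of the isolated molecules puts 6.6 kcal/mol on the electronic barrier. The step then has a barrier of 27.0 kcal/mol, in electronic energy, above the complex of the two partners. Switching to free energy once more, the same saddle point carries a barrier of 29.0 kcal/mol, in free energy, above the two partners' complex. The potential imitates ωB97M-V in def2-TZVPD.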